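Notes to self on the closure of `O=C(O)C=C(O)O` to `OC1=CC(O)(O)O1`, labelled `O[C:1](=[O:3])[CH:4]=[C:7](O)O>>O[C:1]1=[CH:4][C:7](O)(O)[O:3]1`.

The forecaster thought of a four-electron electrocyclic closure on seeing the structures. It reasoned that the motion should be a twisting, conrotatory one. The forecaster argued that an open conjugated chain would be traded for a small ring, and it reasoned that this trade should cost energy on the way up and at the end. The forecaster held that the two hydroxyl groups on C7 would help somewhat, and it thought that they would steady a carbon bearing three oxygens. The forecaster judged that the loss of conjugation would outweigh that help. The forecaster concluded that the product would lie above the reactant, so it expected a late transition state with the new bond near its final length. For the barrier, the forecaster reasoned that the reverse opening should be easy, and it thought that the forward closure would have to pay the reaction energy on top of that.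

Now what the drawings say on their own. O3 is the carbonyl oxygen on C1, and C7 is the chain end that bears two hydroxyl groups. C7-O3 forms. C1-O3 drops to a single bond. C7-C4 drops to a single bond, and C1-C4 rises to a double bond. The ring that closes holds four atoms: C1, C4, C7 and O3. These same four atoms make up the ring of the transition state.

On to the calculation, geometry to start with. At the saddle point the calculation gives C7-O3 at 1.99 Å at the transition state. In the closed ring the calculation gives C7-O3 at 1.60 Å at the product end of the path.

One convention for what comes next: charges are IAO charges and bond orders are Wiberg bond orders in the IAO basis, at B3LYP-D3(BJ)/def2-SVP. The calculation gives a bond order of 0.36 for C7-O3 at the transition state, and C7-O3 has covered 51% of the way to its product bond order. The rest of the ring has a bond order of 1.05 for C7-C4, a bond order of 1.44 for C1-C4 and a bond order of 1.28 for C1-O3. As for the course of events, along the path the bonds change in one stage.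

What about the charges on the two atoms that join? On the carbon side the calculation gives a charge of 0.48 e on C7 at the reactant end of the path and a charge of 0.58 e on C7 at the transition state. On the oxygen side it gives a charge of -0.51 e on O3 at the reactant end of the path and a charge of -0.56 e on O3 at the transition state.

How high is the climb? A convention for the energies: what follows is electronic energy at ωB97M-V/def2-TZVP on geometries from B3LYP-D3(BJ)/def2-SVP in the gas phase wherever nothing else is named, with each barrier counted from the minimum at the reactant end of the path. The calculation gives a 62.1 kcal/mol barrier in electronic energy above the minimum at the reactant end of the path at ωB97M-V/def2-TZVP//B3LYP-D3(BJ)/def2-SVP in the gas phase. For the whole step it gives a reaction energy of 49.9 kcal/mol in electronic energy between the minima at the two ends of the path at ωB97M-V/def2-TZVP//B3LYP-D3(BJ)/def2-SVP in the gas phase.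

Verdicts, item by item. On the new bond: the blind forecast of 1.95 Å for C7-O3 at the transition state came out 0.04 Å too short, which counts as a hit. On where the saddle point lies: the blind forecast that the transition state would be late does not hold: the saddle point is central. On the height: the blind forecast of 42.0 kcal/mol for the barrier in electronic energy above the minimum at the reactant end of the path at ωB97M-V/def2-TZVP//B3LYP-D3(BJ)/def2-SVP in the gas phase came out 20.1 kcal/mol too low.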